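In `[CH2:3]=[N+:6]=[N-:5].Fc1ccc([C:8]#[CH:7])cc1>>Fc1ccc([C:8]2=[CH:7][CH2:3][N:6]=[N:5]2)cc1` the fluorophenyl ring sits on C8, the inner carbon of the triple bond, and its neighbour C7 carries one hydrogen. On the other partner, C3 is a bare methylene end joined to N6, and N5 is the terminal nitrogen of the diazo unit.

As drawn, from left to right, this step is a 1,3-dipolar cycloaddition of a diazo compound to an alkyne.

Two bonds form, C3-C7 and N5-C8. C3-N6 drops to a single bond, and the triple bond of the alkyne becomes a double bond in the product.

The forecaster reasoned that bending the linear diazo unit and the linear alkyne toward the ring would cost energy. It judged that an alkyne would be a less willing partner than an activated alkene. The forecaster reasoned that two pi bonds would be traded for two sigma bonds, and that the nitrogen-nitrogen double bond of the ring would be stable. The forecaster expected a step that would run downhill.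

The setting, unless another is named: electronic energy, ωB97M-V/def2-TZVP//B3LYP-D3(BJ)/def2-SVP, the gas phase, with a barrier measured from the separated molecules.

For this step the calculation arrives at a barrier of 17.1 kcal/mol at ωB97M-V/def2-TZVP//B3LYP-D3(BJ)/def2-SVP in the gas phase, in electronic energy, above the separated molecules. The blind forecast of 13.5 kcal/mol for the barrier in electronic energy above the separated molecules at ωB97M-V/def2-TZVP//B3LYP-D3(BJ)/def2-SVP in the gas phase turned out 3.6 kcal/mol too low.

That figure is the bottom rung of a ladder of energies for one and the same saddle point. The first rung up is a barrier of 18.4 kcal/mol at ωB97M-V/def2-TZVP//B3LYP-D3(BJ)/def2-SVP in the gas phase, in electronic energy with zero-point energy, above the separated molecules. The next one is a barrier of 17.8 kcal/mol at ωB97M-V/def2-TZVP//B3LYP-D3(BJ)/def2-SVP in the gas phase, in enthalpy, above the separated molecules. Then comes a barrier of 28.0 kcal/mol at ωB97M-V/def2-TZVP//B3LYP-D3(BJ)/def2-SVP in the gas phase, in free energy (harmonic, 1 atm), above the separated molecules.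

The treatment of low modes after Grimme gives each vibration an entropy between that of a harmonic oscillator and that of a free rotor, the softer the vibration the closer to the rotor, while zero-point energy and enthalpy stay harmonic. That treatment yields a barrier of 29.2 kcal/mol at ωB97M-V/def2-TZVP//B3LYP-D3(BJ)/def2-SVP in the gas phase, in free energy (low modes after Grimme, 1 atm), above the separated molecules.

The standard state is the last choice on the ladder. The harmonic count then comes to a barrier of 26.1 kcal/mol at ωB97M-V/def2-TZVP//B3LYP-D3(BJ)/def2-SVP in the gas phase, in free energy (harmonic, 1 M), above the separated molecules. The low-mode count comes to a barrier of 27.4 kcal/mol at ωB97M-V/def2-TZVP//B3LYP-D3(BJ)/def2-SVP in the gas phase, in free energy (low modes after Grimme, 1 M), above the separated molecules.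

So far every figure has started from the two molecules apart. The two partners also form a complex at the reactant end of the path, and a chemist can start the count there instead. From that minimum the calculation reports a barrier of 20.5 kcal/mol at ωB97M-V/def2-TZVP//B3LYP-D3(BJ)/def2-SVP in the gas phase, in electronic energy, above the complex of the two partners. The free-energy count with low modes treated as above stands at a barrier of 22.6 kcal/mol at ωB97M-V/def2-TZVP//B3LYP-D3(BJ)/def2-SVP in the gas phase, in free energy (low modes after Grimme, 1 atm), above the complex of the two partners.

The method used for the geometries offers the same comparison on its own terms. Counted from the complex of the two partners the barrier in electronic energy at B3LYP-D3(BJ)/def2-SVP in the gas phase is 4.5 kcal/mol higher than counted from the separated molecules. One caution: in a basis of this size each partner borrows the other's basis functions once the two are close, which lowers the complex and the transition state by a few kcal/mol against the separated molecules (basis-set superposition).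

Now to where the step leads. The step to `Fc1ccc(C2=CCN=N2)cc1` has a -54.4 kcal/mol reaction energy at ωB97M-V/def2-TZVP//B3LYP-D3(BJ)/def2-SVP in the gas phase, in electronic energy, between the minima at the two ends of the path. The method used for the geometries has a -51.7 kcal/mol reaction energy at B3LYP-D3(BJ)/def2-SVP in the gas phase, in electronic energy, between the minima at the two ends of the path. The last figure is a -57.8 kcal/mol reaction energy at ωB97M-V/def2-TZVP//B3LYP-D3(BJ)/def2-SVP in the gas phase, in electronic energy, between the separate, relaxed molecules of the two sides. The blind forecast of -41.0 kcal/mol for the reaction energy in electronic energy between the separate, relaxed molecules of the two sides at ωB97M-V/def2-TZVP//B3LYP-D3(BJ)/def2-SVP in the gas phase turned out 16.8 kcal/mol too high.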